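Take the step `O=[c:8]1[o:7][n:5][c:1](-[c:2]2ccc(-c3cccnc3)nc2)[o:6]1>>O=[C:8]=[O:7].c1cncc(-c2cc[c:2]([N:5]=[C:1]=[O:6])cn2)c1`: you have to make one bond, C2-N5, and you have to break three, C2-C1, N5-O7 and C8-O6. The step drawn here, read from left to right, is a loss of carbon dioxide from a dioxazolone to an isocyanate (the Lossen type).

Now read the structures with me, left side to right. The reactant holds a five-membered ring with two ring carbons, two ring oxygens and one ring nitrogen. Walk round it: C1 is bonded to O6 and N5, O6 to C8, C8 to O7, and O7 back to N5. C8 carries a doubly bonded oxygen outside the ring, and C1 and N5 share the double bond inside it. C1 also carries C2, a carbon of a pyridine ring, and that ring bears a second pyridine ring.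

On the right you find two molecules. C8 and O7 stand in carbon dioxide, together with the oxygen that lay outside the ring. In the other molecule C2 is bonded to N5, N5 to C1 and C1 to O6, and those three atoms N5, C1 and O6 make up the isocyanate group. So C2 has changed its partner from C1 to N5, and the ring is gone. You can also see that C1-O6 rises to a double bond, and so does O7-C8. The bond joining the two pyridine rings is drawn alike on both sides.

Now follow the path from the reactant end. You need two conventions before any number. Here barriers are counted from the minimum at the reactant end of the path; unless something else is named they are given in electronic energy, in the gas phase, at B3LYP-D3(BJ)/def2-SVP. Also, the bond orders are of Wiberg's kind, in the IAO basis.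

Keep your eye on the ring atoms N5, O7, C8 and O6: at 25% of the stretch of the path in which the bonds change the electronic energy at B3LYP-D3(BJ)/def2-SVP in the gas phase is 37.4 kcal/mol above the minimum at the reactant end of the path, with C2-N5 at 2.26 Å (bond order 0.06), C2-C1 at 1.51 Å (0.93), N5-O7 at 1.74 Å (0.62), C8-O6 at 1.96 Å (0.37).

Where does the transition state lie? The transition state lies at 37% of the stretch of the path in which the bonds change.

How high is that saddle point? You get a barrier of 41.7 kcal/mol in electronic energy above the minimum at the reactant end of the path at B3LYP-D3(BJ)/def2-SVP in the gas phase, next to a barrier of 44.5 kcal/mol in electronic energy above the minimum at the reactant end of the path at ωB97M-V/def2-TZVP//B3LYP-D3(BJ)/def2-SVP in the gas phase.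

How far have the bond changes come there? Judged by how far the bond changes have come at the transition state, 45% on average (under 40% early, over 60% late), the transition state is central; the per cent of the stretch says where it lies on the way, which is another measure.

Do the four bonds change together or one after the other? Along the path C2-N5 lags behind N5-O7, and along the path C8-O6 changes before C2-C1. The path has a single stage.

Now keep your eye on C2, N5 and C1: at 99% of the stretch of the path in which the bonds change the electronic energy at B3LYP-D3(BJ)/def2-SVP in the gas phase is 15.8 kcal/mol below the minimum at the reactant end of the path, with C2-N5 at 1.44 Å (bond order 0.94), C2-C1 at 2.04 Å (0.08), N5-O7 at 2.72 Å (0.00), C8-O6 at 2.58 Å (0.01).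

The point at 99% of that stretch is not the path's end: its energy stands 30.8 kcal/mol above the minimum at the product end of the path. The step as a whole comes out with a reaction energy of -46.6 kcal/mol in electronic energy between the minima at the two ends of the path at B3LYP-D3(BJ)/def2-SVP in the gas phase.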